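The non-hydrogen atoms of the bonds to be made and broken carry their labels in the reaction as drawn, `CC[S:6]([CH2:5][CH3:4])=[N:3]C(=O)c1ccoc1>>[CH2:4]=[CH2:5].CC[S:6][NH:3]C(=O)c1ccoc1`: H4-N3 forms, while H4-C4 and C5-S6 break. The step drawn here, read from left to right, is a syn elimination of a sulfilimine over five centres, the nitrogen taking the beta hydrogen, giving an alkene and a sulfenamide. The reactant side holds one molecule, a sulfilimine. Its sulfur atom, S6, carries two ethyl groups and is drawn with a double bond to N3. One of these ethyl groups is the reacting one: its methylene carbon C5 is bonded to S6, and its methyl carbon C4 bears H4 and two further hydrogens. On N3 sits an acyl group, a carbonyl attached to a furan ring at the ring carbon beta to the ring oxygen. The product side holds two molecules, and no atom on either side is drawn with a formal charge. One product is ethene, built from C4 and C5 and the four hydrogens that remain on them; C4-C5 rises to a double bond. The other product is the sulfenamide, in which N3 bears the former H4 as a new substituent. The sulfur-nitrogen bond in this molecule is drawn single, and the second ethyl group is the one carbon substituent on S6. Both reaction energies are differences between the separate, relaxed molecules of the two sides, product side less reactant side; the class is one in which one molecule becomes two; everything here is at B3LYP-D3(BJ)/def2-SVP in the gas phase, the geometries and harmonic frequencies too. In electronic energy the reaction energy is 2.3 kcal/mol, with zero-point energy -0.3 kcal/mol: this step's correction comes to -2.6 kcal/mol. Every vibration keeps some energy even at absolute zero, its zero-point energy, and the correction is the change of that energy; where one molecule splits, some of its vibrations turn into translation and rotation of the two parts, which takes from the product side's zero-point energy. Across all classes, over 8,900 computed steps in which one molecule becomes two (none larger than 27 non-hydrogen atoms), the median correction is -3.7 kcal/mol, four in five from -5.0 kcal/mol to -2.4 kcal/mol; so the rule by the count of molecules reads, for a step of no known class: its electronic reaction energy less 3.7 kcal/mol, with 1.3 kcal/mol as the margin. Among 95 counted steps of this class the median correction is -2.6 kcal/mol; -3.0 kcal/mol to -2.3 kcal/mol holds four in five; this step's own correction lies inside that range. With the class known, take 2.6 kcal/mol off a further step's electronic reaction energy to get the one with zero-point energy, with a margin of 0.4 kcal/mol (how far that range reaches from its median: at least four in five of the counted steps stay within that margin); neither margin says how accurate a reaction energy is at this level: each measures the spread of the correction. This step by the count of molecules: -1.4 kcal/mol, against -0.3 kcal/mol from the calculation, a gap of 1.1 kcal/mol, inside the count's margin of 1.3 kcal/mol. With the class's median, 2.3 kcal/mol less 2.6 kcal/mol, the estimate for this step, -0.3 kcal/mol, meets the computed value to the tenth; of the two the class's rule lands nearer. With the geometries unchanged, a better level, ωB97M-V/def2-TZVP, gives this step an electronic reaction energy of +5.8 kcal/mol. With zero-point energy that makes +3.2 kcal/mol, which is uphill, not downhill.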